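In this step, what has happened to the bonds to hydrogen at the saddle point, and how high does that saddle point stand?

Here is the step as drawn: `[NH2+:1](CCC)[C@@]([O-:4])(c1c(/C=C2\C(=O)Nc3c2cccc3)cn[nH]1)OCC(F)(F)F.c1c[c:7]([nH:8]cc1)=[O:5]>>c1cccc2c1NC(/C2=C\c1c([C@]([OH:4])([NH:1]CCC)OCC(F)(F)F)[nH]nc1)=O.[c:7]1([OH:5])[n:8]cccc1`

The step is a proton relay via 2-pyridone which converts a zwitterionic tetrahedral adduct into the neutral form.

What has to change? Reading the two sides against each other, two bonds form, O4-H8 and H1-O5, and two break, N1-H1 and N8-H8. The pyridone therefore loses H8 from its ring nitrogen N8 and gains the former H1 on its oxygen O5. The bond O5-C7 is drawn double on the left and single on the right.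

What surrounds the reacting atoms? In the substrate, N1 carries a formal positive charge and a propyl group, and O4 carries a formal negative charge. N1 and O4 sit on the same tetrahedral carbon, which also bears a trifluoroethoxy group and a five-membered ring with two adjacent nitrogens. The two hydrogens on the move therefore belong to different partners, and each heads for an oxygen of the other partner.

What lengths mark the two sides? The two bonds to nitrogen give one yardstick, with N1-H1 at 1.04 Å at the start of the path and N8-H8 at 1.06 Å at the path's start. The two new bonds give the other, with O4-H8 measuring 0.99 Å at the path's end and H1-O5 at 1.00 Å at the product end of the path.

Which of the two breaking bonds is the more stretched at the saddle point? In the optimised structure, N1-H1 at the transition state, 1.08 Å, is shorter than N8-H8, 1.34 Å.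

And which of the two forming bonds stands closer to its final length? Here, O4-H8 at the transition state, 1.15 Å, is shorter than H1-O5, 1.55 Å.

What do bond orders add to these lengths? One convention comes in here: bond orders are of Wiberg's kind, by GFN2-xTB. Around H8 the computation finds O4-H8 with a bond order of 0.49 at the saddle point and N8-H8 with a bond order of 0.37. Around H1 it has H1-O5 with a bond order of 0.15 and N1-H1 with a bond order of 0.73.

What about the bond from C7 to the pyridone oxygen, drawn double on one side and single on the other? For this bond the calculation returns O5-C7 with a bond order of 1.40.

How much energy does this arrangement cost? For the energies, barriers start from the minimum on the reactant side, in gas-phase free energy (low modes treated after Grimme, at 298 K and 1 atm), where nothing else is named; at the reactant end the molecules lie together as one complex. Both energies and geometries stem from the neural network potential OrbMol v2. In the calculation, the climb to the saddle point comes out as a 1.2 kcal/mol barrier. The barrier comes from one initial conformer.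

And how do the two sides compare? The neutral adduct and the hydroxy ring come out with a -1.4 kcal/mol reaction energy, between the path's two minima, where the products remain together as one complex. The potential approximates ωB97M-V with def2-TZVPD. The energy of the saddle point was lowered by three tenths of a kcal/mol, a shift fitted to DFT on related steps.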